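The question: how does `CN1[CH2:5][CH:8]=[C:3](c2ccc([N+](=O)[O-])cc2)[CH2:9]1` turn into `Cn1ccc(-c2ccc([N+](=O)[O-])cc2)c1` and `[H][H]`, and what happens along the path of that step?

Two bonds to hydrogen have to be broken, H5-C5 and C9-H9, and one bond has to be made, H5-H9. Inside the ring, C5-C8 rises to a double bond, C3-C9 rises to a double bond, and C8-C3 drops to a single bond. The step drawn here, read from left to right, is a loss of dihydrogen from a five-membered ring (a 1,4-elimination across the ring).

The ring of the reactant has five atoms. Going round it from the nitrogen, which carries a methyl group, one meets C5, C8, C3 and C9, and C9 is bonded to the nitrogen again. C5 and C9 are methylene carbons, and both are neighbours of the nitrogen. C8 and C3 share the double bond of the reactant. C8 carries one hydrogen, and C3 bears a nitrophenyl group. H5 is bonded to C5 and H9 to C9, so the new bond H5-H9 joins two atoms that start on different ring carbons. Those two carbons are linked through the nitrogen on one side of the ring and through C8 and C3 on the other. In the drawn product the same ring atoms are present, the methyl group is still on the nitrogen and the nitrophenyl group is still on C3, while C5, C8 and C9 carry one hydrogen each. The bond from the nitrogen to the methyl group, the bond from C3 to the nitrophenyl group and the nitro group itself are the same on both sides of the arrow.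

What stands open can be put as three questions. Where on the path does the transition state lie? Do H5-C5 and C9-H9 change together, or one after the other? And how high is the barrier of this step?

The level is B3LYP-D3(BJ)/def2-SVP in the gas phase and the energies are given in electronic energy, unless something else is named; a barrier is counted from the minimum at the reactant end of the path. Charges are IAO charges and bond orders are Wiberg bond orders in the IAO basis.

Three distances are the ones to watch in the molecule: the two carbon-hydrogen bonds H5-C5 and C9-H9, and the gap between the two hydrogens, H5-H9. Here is where those atoms stand near the start of the stretch. At 4% of the stretch of the path in which the bonds change the electronic energy at B3LYP-D3(BJ)/def2-SVP in the gas phase is 21.6 kcal/mol above the minimum at the reactant end of the path, with H5-H9 at 1.67 Å (bond order 0.05), H5-C5 at 1.20 Å (0.84), C9-H9 at 1.18 Å (0.85).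

The next thing to look at is the top of the climb. The transition state comes at 36% of the stretch of the path in which the bonds change. Judged by how far the bond changes have come, the transition state is central. The calculation gives a barrier of 45.4 kcal/mol in electronic energy above the minimum at the reactant end of the path at B3LYP-D3(BJ)/def2-SVP in the gas phase. Beside it stands a barrier of 47.7 kcal/mol in electronic energy above the minimum at the reactant end of the path at ωB97M-V/def2-TZVP//B3LYP-D3(BJ)/def2-SVP in the gas phase.

Now to the two carbon-hydrogen bonds that are lost, compared with each other. At the transition state, H5-C5 and C9-H9 are about equally far along. H5-C5 is half changed at 36% of the stretch of the path in which the bonds change, and C9-H9 is half changed at 37% of that stretch. Along the path H5-C5 and C9-H9 change together. For the new bond, H5-H9 is half changed at 41% of the stretch of the path in which the bonds change. Along the path the bonds change in one stage.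

Beyond the top, the three distances are the ones to read again, with the pair of hydrogens H5 and H9 in view.

At 77% of the stretch of the path in which the bonds change the electronic energy at B3LYP-D3(BJ)/def2-SVP in the gas phase is 24.5 kcal/mol above the minimum at the reactant end of the path, with H5-H9 at 0.78 Å (bond order 0.87), H5-C5 at 1.95 Å (0.08), C9-H9 at 1.92 Å (0.09). At 77% of that stretch the path is not yet at its end: the energy there lies 22.6 kcal/mol above the minimum at the product end of the path. The computed step has a reaction energy in electronic energy between the minima at the two ends of the path at B3LYP-D3(BJ)/def2-SVP in the gas phase that comes to 1.9 kcal/mol.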